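`C=CC[N+:7](=[CH2:2])[O-:4].O=[N+]([O-])[CH:3]=[CH2:6]`

The ring in which the bonds change holds five atoms at the saddle point, C2, N7, O4, C3 and C6, and they come from the two reactants of `C=CC[N+:7](=[CH2:2])[O-:4].O=[N+]([O-])[CH:3]=[CH2:6]>>C=CC[N:7]1[CH2:2][CH2:6][C@@H:3]([N+](=O)[O-])[O:4]1`. The nitrone `C=CC[N+:7](=[CH2:2])[O-:4]` supplies C2, N7 and O4. Its N7 bears a formal positive charge, a double bond to the methylene carbon C2, a single bond to O4 and an allyl group; O4 bears a formal negative charge. Nitroethene `[CH2:6]=[CH:3][N+](=O)[O-]` supplies C3 and C6: C3 carries the nitro group and a double bond to the methylene carbon C6. Which atoms meet? The reacting unit of the nitrone has C2 and O4 as its two ends, with N7 between them, and the alkene has C6 and C3 as its two ends. In the drawn product `C=CC[N:7]1[CH2:2][CH2:6][C@@H:3]([N+](=O)[O-])[O:4]1` the two methylene carbons are joined, and O4 is joined to the carbon that carries the nitro group. C2-C6 forms as a new bond, and O4-C3 forms as a new bond, in the same step. C2-N7 drops to a single bond, and C6-C3 drops to a single bond. The product is an isoxazolidine, a five-membered ring that runs N7, C2, C6, C3, O4 and back to N7. N7 is now neutral, with single bonds to C2, O4 and the allyl group, and O4 is neutral, with single bonds to N7 and C3. C3 holds the nitro group and a hydrogen, and it is a stereocentre as drawn. The allyl group on N7 stands outside the ring, and its double bond is drawn unchanged from reactant to product, as is the nitro group. The transition state of this step is endo.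

Energies are electronic, at B3LYP-D3(BJ)/def2-SVP; the barrier is counted from the complex of the two partners; each number in a solvent rests on single points at the gas-phase geometries and is set against the gas phase; 0.5 kcal/mol or less counts as about the same. The calculation gives this step a barrier of 8.7 kcal/mol in the gas phase. In acetonitrile the conductor-like model lowers the barrier by 0.6 kcal/mol and SMD lowers it by 1.3 kcal/mol. In toluene the conductor-like model lowers the barrier by 0.3 kcal/mol and SMD lowers it by 0.8 kcal/mol: the first counts as about the same as in the gas phase. Between the two solvents in the conductor-like model the barrier differs by 0.3 kcal/mol, which counts as about the same. Charges are IAO charges. The labelled atoms are C2, N7 and O4 of the nitrone and C3 and C6 of nitroethene; at them C2-C6 and O4-C3 form, and C2-N7 and C6-C3 drop to single bonds. Signs aside, the labelled atoms bear 0.23 e less charge at the transition state than at the reactant end of the path. In every 100 steps computed alike whose labelled atoms bear over 0.10 e less charge, signs aside, at the transition state, acetonitrile in the conductor-like model lowers the barrier in 31, raises it in 33 and leaves it about the same in 36: this step belongs to the 31 with the lower barrier; in SMD acetonitrile lowers this step's barrier.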